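Bonds to make and break, read off `C1CC1[N+:3](=[CH2:4])[O-:1].C[N:7]=[CH2:8]>>C[N:7]1[CH2:4][N:3](C2CC2)[O:1][CH2:8]1`: C4-N7 and O1-C8 form, and no bond breaks. The step drawn here, read from left to right, is a 1,3-dipolar cycloaddition of a nitrone to an imine. The nitrone `[CH2:4]=[N+:3]([O-:1])C1CC1` is the dipole: O1 carries the negative formal charge, N3 carries the positive one and a cyclopropyl group, and C4 is a methylene end, double-bonded to N3. The imine `[CH2:8]=[N:7]C` has a methyl group on N7 and its own methylene end at C8. C4-N3 drops to a single bond, and N7-C8 drops to a single bond too. The product `C[N:7]1[CH2:8][O:1][N:3](C2CC2)[CH2:4]1` is a five-membered ring, running O1, N3, C4, N7, C8, with no formal charge on N3 or O1. The transition state is exo: the methyl group on N7 points away from N3, the dipole's middle atom. Nothing was optimised in a solvent model: the gas-phase geometries are kept, and the energy in such a model is computed on them as they are; a barrier is counted from the separated molecules; barriers are told in electronic energy, at B3LYP-D3(BJ)/def2-SVP. This step's barrier stands at 14.6 kcal/mol in a conductor-like polarizable continuum model of acetonitrile and at 13.3 kcal/mol in the SMD (solvation model based on density) continuum model of acetonitrile, and the shift is -1.3 kcal/mol. With 65 steps of this class counted, the barrier shifts by a median of -1.1 kcal/mol, in eight of ten steps by -1.7 kcal/mol to -0.6 kcal/mol; this step, itself counted, lies within that span. If a further step of this class is in question, its barrier in the conductor-like model of acetonitrile less 1.1 kcal/mol stands for the one in the SMD model of acetonitrile, plus or minus 0.6 kcal/mol, the farthest that the span runs from its median; the margin is on the shift alone, not on how true either model is; the margin of this class is larger than half of its median shift (0.6 kcal/mol against 1.1 kcal/mol): in eight of ten counted steps the barrier shifts the same way, by -1.7 kcal/mol at one end and -0.6 kcal/mol at the other. Carried out on this step, the rule gives 14.6 kcal/mol less 1.1 kcal/mol, that is 13.5 kcal/mol; the calculation in the SMD model of acetonitrile gives 13.3 kcal/mol; the two lie 0.2 kcal/mol apart, inside the margin; with nothing taken off the gap would be 1.3 kcal/mol.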